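Two bonds have to be made in `N#CC[C:3](/[CH:4]=[CH:5]/CCCC[CH:8]=[CH2:1])=[CH2:7]>>N#CC[C:3]1=[CH:4][C@@H:5]2CCCC[C@@H:8]2[CH2:1][CH2:7]1`: C5-C8 and C7-C1. The step drawn here, read from left to right, is an intramolecular Diels-Alder reaction. C3-C7, C5-C4 and C8-C1 each drop to a single bond, and C4-C3 rises to a double bond. A chain of four methylene groups joins C5 to C8, and C3 carries a methylene group that bears the cyano group. The product is a bicycle of two six-membered rings that share one bond. At the saddle point the ring fusion is cis. How high is the barrier of this step? How does the number move from one kind of energy to the next, and from which point is it counted?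

Unless the sentence names something else, read every energy as electronic energy at ωB97M-V/def2-TZVP on geometries from B3LYP-D3(BJ)/def2-SVP in the gas phase and every barrier as measured from the reactant at its lowest located minimum. The calculation gives the step a barrier of 25.3 kcal/mol at ωB97M-V/def2-TZVP//B3LYP-D3(BJ)/def2-SVP in the gas phase, in electronic energy, above the reactant at its lowest located minimum. What does zero-point energy do to that figure? With it, the saddle point stands at a barrier of 26.4 kcal/mol at ωB97M-V/def2-TZVP//B3LYP-D3(BJ)/def2-SVP in the gas phase, in electronic energy with zero-point energy, above the reactant at its lowest located minimum. And in enthalpy? The computed step has a barrier of 24.9 kcal/mol at ωB97M-V/def2-TZVP//B3LYP-D3(BJ)/def2-SVP in the gas phase, in enthalpy, above the reactant at its lowest located minimum. Free energy comes next, first with every vibration harmonic. In that treatment the step shows a barrier of 29.9 kcal/mol at ωB97M-V/def2-TZVP//B3LYP-D3(BJ)/def2-SVP in the gas phase, in free energy (harmonic, 1 atm), above the reactant at its lowest located minimum. The treatment of low modes after Grimme places the entropy of each vibration between that of a harmonic oscillator and that of a free rotor, the closer to the rotor the softer the vibration, while zero-point energy and enthalpy stay harmonic. With those low modes, the step has a barrier of 28.7 kcal/mol at ωB97M-V/def2-TZVP//B3LYP-D3(BJ)/def2-SVP in the gas phase, in free energy (low modes after Grimme, 1 atm), above the reactant at its lowest located minimum. Last comes the standard state. The harmonic treatment now gives the step a barrier of 29.9 kcal/mol at ωB97M-V/def2-TZVP//B3LYP-D3(BJ)/def2-SVP in the gas phase, in free energy (harmonic, 1 M), above the reactant at its lowest located minimum, and the treatment after Grimme gives it a barrier of 28.7 kcal/mol at ωB97M-V/def2-TZVP//B3LYP-D3(BJ)/def2-SVP in the gas phase, in free energy (low modes after Grimme, 1 M), above the reactant at its lowest located minimum.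

Each of these barriers starts from the reactant at its lowest located minimum. The minimum at the reactant end of the path is a starting point of its own. Counted from there, the step has a barrier of 19.6 kcal/mol at ωB97M-V/def2-TZVP//B3LYP-D3(BJ)/def2-SVP in the gas phase, in electronic energy, above the minimum at the reactant end of the path.

Where does the step lead? The end of the path is `N#CCC1=C[C@@H]2CCCC[C@@H]2CC1`. The path has a reaction energy of -42.4 kcal/mol at B3LYP-D3(BJ)/def2-SVP in the gas phase, in electronic energy, between the minima at the two ends of the path. The step has a reaction energy of -44.8 kcal/mol at ωB97M-V/def2-TZVP//B3LYP-D3(BJ)/def2-SVP in the gas phase, in electronic energy, between the minima at the two ends of the path.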